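`CC1(C=O)CC[C:9](=[O+:6][O-:5])CC1`

I start with the bonds. C9-O5 has to be made. C9-O6 drops to a single bond. The step in front of me is `CC1(C=O)CC[C:9](=[O+:6][O-:5])CC1>>CC1(C=O)CC[C:9]2(CC1)[O:6][O:5]2`.

The step drawn here, read from left to right, is a closure of a carbonyl oxide to a dioxirane.

I take the left side first. The species `CC1(C=O)CC[C:9](=[O+:6][O-:5])CC1` is a six-membered carbon ring. C9 is one of its ring carbons, and it carries O6 through a double bond outside the ring. O6 bears a formal positive charge. O5 is joined to O6 and bears a formal negative charge. Three ring bonds away from C9 stands a carbon with a methyl group and a formyl group. Both groups are drawn alike on the two sides.

Now the right side. The species `CC1(C=O)CC[C:9]2(CC1)[O:6][O:5]2` keeps the six-membered ring. C9 now holds both oxygens, and C9, O6 and O5 make a three-membered ring. C9 belongs to both rings. Neither oxygen bears a formal charge there. The two oxygens are joined on both sides of the drawing. C9 is joined to O5, so the small ring closes. No drawn bond breaks.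

The job is one ring closure at one carbon. I commit to C9-O5 as the bond to follow along the path. From here on I need energies and bond orders, and I fix the terms: unless something else is named, barriers are counted from the minimum at the reactant end of the path and given in electronic energy, in the gas phase, at B3LYP-D3(BJ)/def2-SVP. Charges are IAO charges and bond orders are Wiberg bond orders in the IAO basis.

Where does the transition state lie? The transition state is reached at 7% of the stretch of the path in which the bonds change.

How far has the bond change come at the transition state? Judged by how far the bond change has come at the transition state, 12% (under 40% early, over 60% late), the transition state is early; the per cent of the stretch says where it lies on the way, which is another measure.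

C9-O5 is the bond to read at that point. 7% of the way along the stretch of the path in which the bonds change, the electronic energy at B3LYP-D3(BJ)/def2-SVP in the gas phase lies 21.8 kcal/mol above the minimum at the reactant end of the path; C9-O5 measures 1.99 Å (bond order 0.38).

The climb comes out as a barrier of 21.8 kcal/mol above the minimum at the reactant end of the path, in electronic energy at B3LYP-D3(BJ)/def2-SVP in the gas phase. Beside it stands a barrier of 19.1 kcal/mol above the minimum at the reactant end of the path, in electronic energy at ωB97M-V/def2-TZVP//B3LYP-D3(BJ)/def2-SVP in the gas phase.

The path has a single stage.

Where along the stretch does C9-O5 reach the middle of its change? C9-O5 reaches half of its change at 39% of the stretch of the path in which the bonds change.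

I stay with C9-O5 and take the next point. 49% of the way along the stretch of the path in which the bonds change, the electronic energy at B3LYP-D3(BJ)/def2-SVP in the gas phase lies 12.9 kcal/mol above the minimum at the reactant end of the path; C9-O5 measures 1.75 Å (bond order 0.68).

From the point at 49% of that stretch the energy has 33.9 kcal/mol yet to fall to the minimum at the product end of the path. The calculation puts the step at a -21.0 kcal/mol reaction energy between the minima at the two ends of the path, in electronic energy at B3LYP-D3(BJ)/def2-SVP in the gas phase.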